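I begin with the bonds that form and break, and I read them off the step: `[Au+:2]<-1(<-[C:5](c2c(c(c(Cl)cc2)Oc2ccc(CNc3ccc(O)cc3)cc2)[NH2:3])#[C:4]1C)<-[P:1](C)(C)C>>[Au:2](<-[P:1](C)(C)C)[C:5]1=[C:4]([NH2+:3]c2c(Oc3ccc(CNc4ccc(cc4)O)cc3)c(Cl)ccc12)C`. As drawn, C4-N3 forms, and Au2-C4 breaks. The step is the attack of an ortho heteroatom on an aryl alkyne bound to gold. I trace the atoms. N3 is an amine on the aryl ring, on the carbon next to the one that carries C5, and C4 carries a methyl group. Behind both energies and geometries stands OrbMol v2, which is a neural network potential. In the starting complex Au2 bears trimethylphosphine. Its other partner is the alkyne C5-C4, held side-on. The complex carries a single positive charge overall, with no counterion. Further out, the aryl ring holds a chlorine and an aryloxy group, and that group leads on to a benzylic amine and a phenol. I set those aside. In the end form, N3, C4, C5 and the aryl carbons between them make a five-membered ring fused to the benzene ring. N3 there is an ammonium nitrogen with its hydrogens, and Au2 sits on C5 and P1 alone. The drawing leaves me questions. How far has N3 come at the saddle point? Where does Au2 go as it lets C4 go? What does the alkyne do? Does the phosphine stay in place? I take them in turn. At the saddle point C4-N3 is 2.36 Å, in the second minimum 1.51 Å. Au2-C4 passes from 2.29 Å through 2.70 Å at the saddle to 3.06 Å. Au2-C5 is 2.32 Å in the first minimum, 2.11 Å in the transition state and 2.07 Å in the second minimum. At the saddle point the angle Au2-C5-C4 comes to 103°; it is 74° in the first minimum and 126° in the second minimum. In the first minimum C5-C4 is 1.22 Å, at the saddle point 1.26 Å, in the second minimum 1.33 Å. At the transition state Au2-P1 reads 2.30 Å; it is 2.29 Å in the first minimum and 2.31 Å in the second minimum. The angle P1-Au2-C5 passes from 176° at the transition state to 180° in the second minimum. Now I turn to the energies. OrbMol v2 aims to copy ωB97M-V/def2-TZVPD, and a small network trained at this level on like steps corrected the electronic energies. The electronic energies hold no zero-point energy. Gas-phase electronic energy is meant, counted from the starting minimum. The step opens with a climb of 13.7 kcal/mol to the saddle point. The path began from a single starting conformer. Counted from the start, the final form is 9.3 kcal/mol lower. Just this one step of the cycle was computed.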